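`C[C:6]1=[CH:4][CH2:10][CH:2]=[C:3](C(F)F)[CH2:7]1`

A methyl group sits on C6 and a difluoromethyl group on C3, and the ring carbon C7 stands between those two substituted carbons: `C[C:6]1=[CH:4][CH2:10][CH:2]=[C:3](C(F)F)[CH2:7]1>>C[c:6]1[cH:4][cH:10][cH:2][c:3](C(F)F)[cH:7]1.[H][H]`. The step drawn here, read from left to right, is a loss of dihydrogen from a cyclohexa-1,4-diene to an arene. The left side is one molecule, `C[C:6]1=[CH:4][CH2:10][CH:2]=[C:3](C(F)F)[CH2:7]1`: a ring of six carbons with two double bonds. One double bond joins C4 and C6, the other joins C2 and C3. The difluoromethyl group has two fluorines and one hydrogen on its carbon. The carbons that each give up a hydrogen are the ring methylene carbons C7 and C10. C10 lies between C4 and C2, and these two each carry one hydrogen and no other group. The right side has two molecules, the arene `C[c:6]1[cH:4][cH:10][cH:2][c:3](C(F)F)[cH:7]1` and dihydrogen `[H][H]`. The new bond is H10-H7, between the hydrogen from C10 and the hydrogen from C7. Two bonds are gone, H10-C10 and C7-H7. In the ring, C10-C4, C10-C2, C6-C7 and C7-C3, drawn single on the left, gain double-bond character. C4-C6 and C3-C2, drawn double on the left, are drawn as arene ring bonds on the right. Reaction energies are differences between the separate, relaxed molecules of the two sides; all energies are electronic energies in the gas phase; the two levels differ in how the energy is computed, not in the structures: the geometries are those of B3LYP-D3(BJ)/def2-SVP. The reaction energy of this step is 2.0 kcal/mol at B3LYP-D3(BJ)/def2-SVP, 0.5 kcal/mol at B3LYP-D3(BJ)/def2-TZVP; that is a shift of -1.5 kcal/mol. For this class (117 counted steps), the median shift is -1.9 kcal/mol, with eight of ten between -2.1 kcal/mol and -1.6 kcal/mol; this step, one of those counted, lies over that span. On a further step of the class, take 1.9 kcal/mol off its reaction energy at B3LYP-D3(BJ)/def2-SVP to estimate the one at B3LYP-D3(BJ)/def2-TZVP; 0.3 kcal/mol is the margin, as far as that span reaches from the median; that margin is on the change of level alone. This step by the rule: 2.0 kcal/mol less 1.9 kcal/mol comes to 0.1 kcal/mol; the value computed at B3LYP-D3(BJ)/def2-TZVP is 0.5 kcal/mol; the two values lie 0.4 kcal/mol apart, outside the margin.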